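`[H]/N=[C:4]1/CC[CH:1]1[NH:6][C:2](=O)O`

The reactant is built on a four-membered carbon ring in which C4 and C1 are neighbours and two methylene carbons close the ring. C4 carries an imine group outside the ring. C1 carries one hydrogen and N6, a nitrogen that has one hydrogen of its own. N6 is also joined to C2, and C2 carries a carbonyl oxygen and a hydroxyl group. The reaction as drawn is `[H]/N=[C:4]1/CC[CH:1]1[NH:6][C:2](=O)O>>[H]/N=[C:4](/CC/[CH:1]=[N:6]\[H])[C:2](=O)O`. In this step C2-C4 forms, C4-C1 breaks, C2-N6 breaks and C1-N6 rises to a double bond. C2, C4, C1 and N6 make up the ring of four reacting atoms at the transition state.

From these structures the forecaster reasoned that the lone pair of N6 would push toward C1 and expel the electrons of the ring bond C4-C1. Those electrons would land on C4, and the imine nitrogen should share the charge. This carbanion-like C4 was then expected to attack the carbonyl carbon C2. The forecaster argued that C2-N6 would break only once C2-C4 had built up, since N6 would be a poor leaving group until its lone pair was committed to C1. The path should therefore run in two stages, with ring opening and carbon-carbon bond formation in the first and loss of nitrogen from C2 in the second. The forecaster thought a four-centre shift on a neutral, uncatalysed molecule would be costly, and it expected a transition state roughly midway between reactant and product.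

Barriers are counted from the minimum at the reactant end of the path; unless something else is named they are given in electronic energy, in the gas phase, at B3LYP-D3(BJ)/def2-SVP. By bond order is meant the Wiberg bond order in the IAO basis. The bonds to look at on the climb are C2-C4, C4-C1 and C2-N6. 49% into the stretch of the path in which the bonds change, the electronic energy at B3LYP-D3(BJ)/def2-SVP in the gas phase stands at 86.0 kcal/mol above the minimum at the reactant end of the path; C2-C4 is 1.94 Å long (bond order 0.36), C4-C1 is 2.07 Å long (0.38), C2-N6 is 1.52 Å long (0.83).

Where does the transition state lie? The transition state comes at 55% of the stretch of the path in which the bonds change. The blind forecast that the transition state would be central holds: judged by how far the bond changes have come at the transition state, 56% on average (under 40% early, over 60% late), the transition state is central; the per cent of the stretch says where it lies on the way, which is another measure.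

The climb comes out as a barrier of 89.1 kcal/mol in electronic energy above the minimum at the reactant end of the path at ωB97M-V/def2-TZVP//B3LYP-D3(BJ)/def2-SVP in the gas phase. On the path itself, the calculation finds a barrier of 89.0 kcal/mol in electronic energy above the minimum at the reactant end of the path at B3LYP-D3(BJ)/def2-SVP in the gas phase. On the height of the climb, the blind forecast of 39.0 kcal/mol for the barrier in electronic energy above the minimum at the reactant end of the path at B3LYP-D3(BJ)/def2-SVP in the gas phase was 50.0 kcal/mol too low.

In what order do the bonds change? Along the path C4-C1 changes before C2-N6. C4-C1 reaches half of its change at 44% of the stretch of the path in which the bonds change, and C2-N6 reaches half of its change at 63% of that stretch. The blind forecast that the path would run in two stages does not hold: along the path the bonds change in one stage. The forecast that C2-C4 would change before C2-N6 along the path has the numbers leaning in its favour: the bond orders put C2-C4 ahead, though not by enough on every measure for a firm call.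

The bond to look at next is C2-N6, with C2-C4 beside it. 77% into the stretch of the path in which the bonds change, the electronic energy at B3LYP-D3(BJ)/def2-SVP in the gas phase stands at 63.5 kcal/mol above the minimum at the reactant end of the path; C2-C4 is 1.65 Å long (bond order 0.84), C4-C1 is 2.27 Å long (0.03), C2-N6 is 1.81 Å long (0.36). The point at 77% of that stretch is not the path's end: its energy stands 57.8 kcal/mol above the minimum at the product end of the path. The calculation gives a 5.7 kcal/mol reaction energy in electronic energy between the minima at the two ends of the path at B3LYP-D3(BJ)/def2-SVP in the gas phase.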